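Student: How close can somebody come to the barrier and the bond lengths of this step from the structures alone?

Tutor: Start with what the forecaster could see: the two structures, the bonds that change, the level, the medium and the question asked. It saw no number from the calculation. Let us look at the same drawing. The reaction as drawn is `C=C[N:7]=[N+:8]=[N-:2].C1COC(C[C:9]#[CH:3])O1>>C=C[n:7]1[n:8][n:2][c:9](CC2OCCO2)[cH:3]1`. As drawn, from left to right, this step is a 1,3-dipolar cycloaddition of an azide to an alkyne. Partner A is `C=C[N:7]=[N+:8]=[N-:2]`, which bears N2, N7 and N8, and partner B is `[CH:3]#[C:9]CC1OCCO1`, which bears C3 and C9. Two bonds form, N7-C3 and N2-C9. N7 bears the vinyl group, C9 bears the chain that ends in the acetal, and C3 bears a hydrogen. The product carries a five-membered ring of three nitrogens and two carbons.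

Now the reasoning from that drawing. The forecaster reasoned that neither partner was activated. It thought the chain on the alkyne would act as a plain alkyl group. The forecaster assumed that no acceptor would lower the empty orbital of the alkyne and that no heteroatom would raise its filled one. From this the forecaster guessed a value for the electronic barrier. The forecaster expected the two forming bonds to differ in length because the two ends differed in their surroundings. It reasoned that N7-C3 would be the shorter bond and that N2-C9 would be the longer one. The forecaster reasoned that a strongly exothermic closure would place the transition state before the midpoint of bond formation, and it judged that state early.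

Let us turn to the calculation, beginning with the geometry. The path runs in one stage. The saddle point has a single imaginary frequency of 361i cm-1. The optimised structure has an N7-C3 distance of 2.22 Å at the transition state. The forecast of 2.15 Å for N7-C3 proved 0.07 Å too short, which counts as a hit. The other forming bond comes out with an N2-C9 distance of 2.16 Å. The forecast of 2.28 Å for N2-C9 proved 0.12 Å too long, which counts as a hit. Setting the two side by side, N2-C9 at the transition state, 2.16 Å, is shorter than N7-C3, 2.22 Å. The forecast that N7-C3 would be the shorter bond does not hold. The closed ring has an N7-C3 distance of 1.36 Å at the product end of the path and an N2-C9 distance of 1.37 Å.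

How far have the bonds come at the saddle point? By bond order is meant the Wiberg bond order in the IAO basis, by charge the IAO charge, at B3LYP-D3(BJ)/def2-SVP. The two forming bonds show a bond order of 0.26 for N7-C3 at the transition state and a bond order of 0.30 for N2-C9. The bonds of the two partners show a bond order of 2.12 for N8-N2 and a bond order of 2.54 for C3-C9. The two forming bonds have made 22% of their change in bond order on average. The blind forecast that the transition state would be early holds: this is an early transition state.

Next, the partners themselves. The gap from the HOMO of partner B to the LUMO of partner A at B3LYP-D3(BJ)/def2-SVP, 5.9 eV, is smaller than the gap from the HOMO of partner A to the LUMO of partner B at B3LYP-D3(BJ)/def2-SVP, 7.7 eV. As for the flow of charge, partner A has taken up 0.05 e of charge at the transition state, and partner B has given up 0.05 e of charge at the transition state.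

That leaves the energies. The setting, unless another is named: electronic energy, M06-2X/def2-TZVP//B3LYP-D3(BJ)/def2-SVP, the gas phase, with a barrier measured from the complex of the two partners. Bending the partners comes first in this account: the electronic distortion energy of partner B at B3LYP-D3(BJ)/def2-SVP in the gas phase, 8.0 kcal/mol, is smaller than that of partner A, 18.7 kcal/mol. Set against that cost is an electronic interaction energy of -11.9 kcal/mol between the two distorted partners at the transition state at B3LYP-D3(BJ)/def2-SVP in the gas phase. Over the whole step the calculation has a reaction energy of -65.4 kcal/mol in electronic energy between the minima at the two ends of the path at M06-2X/def2-TZVP//B3LYP-D3(BJ)/def2-SVP in the gas phase.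

Finally, how high is the climb? One set of structures, the saddle point and the minima on both sides as optimised at B3LYP-D3(BJ)/def2-SVP, gives a barrier in electronic energy above the complex of the two partners in the gas phase of 22.7 kcal/mol at B3LYP-D3(BJ)/def2-SVP, 26.0 kcal/mol at M06-2X/6-31G(d), 26.2 kcal/mol at ωB97X-D/def2-SVP, 27.2 kcal/mol at ωB97X-D/def2-TZVP and 28.1 kcal/mol at M06-2X/def2-TZVP. The blind forecast of 24.0 kcal/mol for the barrier in electronic energy above the complex of the two partners at M06-2X/def2-TZVP//B3LYP-D3(BJ)/def2-SVP in the gas phase proved 4.1 kcal/mol too low.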